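The forecaster had the two drawn structures, the list of bonds that change, and the method to be used. It had no energy, no length and no optimised geometry. The reactant is `C#[C:9][C:8](C)(N)[C-:3]=[NH2+:2]` and the product is `C#[C:9]/[C:3]([NH2:2])=[C:8](/C)N`.

What can be read from the drawings is this. C3 is drawn with a negative formal charge and a double bond to N2, which is drawn positive. Next to C3 stands C8, a carbon with four substituents: a methyl group, an amino group, C3 itself and the alkynyl carbon C9. In the product C9 is attached to C3. C3-C9 forms and C8-C9 breaks, and the alkynyl group has moved over by one carbon. In the drawings C3-N2 drops to a single bond and C3-C8 rises to a double bond. The product carries no formal charges, and both amino groups stand on the new alkene. C3, C8 and C9 make up a three-membered ring at the saddle point, with N2 outside it.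

The forecaster thought of the reactant as an amino-substituted carbene at C3. It reasoned that the alkynyl carbon would bridge C8 and C3 on its way across. The forecaster judged the alkynyl group to be a good migrating group, since its pi system should steady the bridge. Against that, the forecaster argued that the amino group on C3 should stabilise the starting carbene and so push the barrier up. The forecaster thought that the amino group on C8 would help that carbon bear developing positive character. Weighing these, it expected a barrier of middling height. The forecaster also reasoned that going from a charge-separated species to a neutral conjugated alkene should release much energy. From that it inferred that the transition state should look like the reactant and would be early. The forecaster pictured C8-C9 as only moderately stretched, and it expected C3-C9 to be still long. C9 was expected to sit unevenly in the bridge, closer to C8 than to C3.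

Now to the optimised saddle point, starting with the geometry of the bridge. The bond to be made comes out with C3-C9 at 1.66 Å at the transition state, and it ends as C3-C9 at 1.43 Å at the product end of the path. On this distance, the blind forecast of 2.05 Å for C3-C9 at the transition state came out 0.39 Å too long. The bond to be given up starts with C8-C9 at 1.48 Å at the reactant end of the path and stands in the bridge with C8-C9 at 1.62 Å at the transition state. The forecast of 1.80 Å for C8-C9 came out 0.18 Å too long. Set side by side, C3-C9 at the transition state, 1.66 Å, is longer than C8-C9, 1.62 Å.

Lengths are one way to ask how far the shift has gone; bond orders are another. A word on terms: by bond order is meant the Wiberg bond order in the IAO basis, by charge the IAO charge, at B3LYP-D3(BJ)/def2-SVP. The bridge has a C3-C9 bond order of 0.64 at the transition state and a C8-C9 bond order of 0.69. The two bonds that only change their order show a C3-N2 bond order of 1.31 and a C3-C8 bond order of 1.12. In terms of progress, C3-C9 has covered 56% of the way to its product bond order, while C8-C9 has covered 32% of the way to its product bond order. Over both, the two forming and breaking bonds have made 44% of their change in bond order on average. As to where on the path the saddle point lies, the blind forecast that the transition state would be early does not hold: the saddle point is central.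

The motion across the top is marked by a single imaginary frequency of 503i cm-1, and C3-C9 makes up 74% of the stretching of the two forming and breaking bonds in the imaginary mode. As for the course of the change, along the path the bonds change in one stage.

That leaves the energies. The convention is that barriers are counted from the minimum at the reactant end of the path; unless something else is named they are given in electronic energy, in the gas phase, at ωB97M-V/def2-TZVP//B3LYP-D3(BJ)/def2-SVP. From end to end the calculation finds a reaction energy of -36.0 kcal/mol in electronic energy between the minima at the two ends of the path at ωB97M-V/def2-TZVP//B3LYP-D3(BJ)/def2-SVP in the gas phase. The climb to the bridged structure is a barrier in electronic energy above the minimum at the reactant end of the path at ωB97M-V/def2-TZVP//B3LYP-D3(BJ)/def2-SVP in the gas phase that comes to 28.8 kcal/mol. For this height, the blind forecast of 23.0 kcal/mol for the barrier in electronic energy above the minimum at the reactant end of the path at ωB97M-V/def2-TZVP//B3LYP-D3(BJ)/def2-SVP in the gas phase came out 5.8 kcal/mol too low.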